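Look at the step, `Cl[C:1]#[N+:2][N-:5]c1ccccc1.N#CC[N:9]=[CH2:3]>>N#CC[N:9]1[C:1](Cl)=[N:2][N:5](c2ccccc2)[CH2:3]1`, and name the bonds that have to be made and broken: C1-N9 and N5-C3 have to be made, and the drawing breaks none. As drawn, from left to right, this step is a 1,3-dipolar cycloaddition of a nitrile imine to an imine.

What are you looking at on the left? The first molecule is the nitrile imine, with a chain of three heavy atoms at its centre: C1, N2 and N5. C1 carries a chlorine atom and is drawn with a triple bond to N2. N2 bears a formal plus charge and N5 a formal minus charge, and N5 carries a phenyl group. The second molecule is the imine, with a double bond between N9 and C3. C3 is a methylene end with two hydrogens. N9 carries a cyanomethyl group, which is a methylene carbon with a cyano group on it.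

And on the right? You find one molecule, and it contains a ring of five atoms: N9, C1, N2, N5 and C3. What has become of the multiple bonds? C1-N2 is drawn triple on the left and double on the right. N9-C3 drops to a single bond. Does the product carry formal charges? It is drawn with none. Now count the neighbours at the two nitrogens that take a new bond: N9 has C1, C3 and the cyanomethyl carbon, and N5 has N2, C3 and the phenyl group.

Reaction energies are differences between the separate, relaxed molecules of the two sides; the geometries come from B3LYP-D3(BJ)/def2-SVP and stay the same at both levels; the energies are electronic, in the gas phase. This step's reaction energy reads -65.4 kcal/mol at B3LYP-D3(BJ)/def2-SVP and -68.8 kcal/mol at ωB97M-V/def2-TZVP: the reaction energy shifts by -3.4 kcal/mol. Over 49 counted steps of this class, the same change of level shifts the reaction energy by -3.0 kcal/mol in the median, by -4.9 kcal/mol to -1.7 kcal/mol in eight of ten; among those counted, this step lies inside that span. For a further step of this class, take 3.0 kcal/mol off the value at B3LYP-D3(BJ)/def2-SVP, and the result estimates its reaction energy at ωB97M-V/def2-TZVP, give or take 1.9 kcal/mol, that span's farthest reach from its median; it is the shift's spread that the margin measures: how near either level comes to the true value is another matter. This step by the rule: -65.4 kcal/mol less 3.0 kcal/mol comes to -68.4 kcal/mol, where ωB97M-V/def2-TZVP gives -68.8 kcal/mol; the difference, 0.4 kcal/mol, is inside the margin.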